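What barrier does the step `O=c1o[cH:9][cH:1][cH:3][cH:2]1.CC/[CH:8]=[CH:4]\C>>CC[C@@H:8]1[C@H:2]2C(=O)O[C@H:9]([CH:1]=[CH:3]2)[C@@H:4]1C` have, and how much does that number differ from one level of theory to another?

Two bonds form, C2-C8 and C9-C4, and no bond is drawn as breaking. C8-C4 drops to a single bond. On the ring side, C1-C9 and C2-C3 each drop to a single bond, while C3-C1 rises to a double bond. C2 is bonded to the carbonyl carbon and C9 to the ring oxygen. C8 carries the ethyl group and C4 the methyl group. A new six-membered carbon ring therefore closes through C2, C3, C1, C9, C4 and C8, and the carbonyl carbon and ring oxygen remain as a bridge between C2 and C9.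

As drawn, from left to right, this step is a Diels-Alder reaction of a 2-pyrone with an alkene.

The saddle point and the minima on both sides were optimised at B3LYP-D3(BJ)/def2-SVP, and every other level here is a single point on those geometries. How far does each of those levels shift the barrier from the value of the geometry's own level? What barrier does each one then give? And what reaction energy belongs to each?

What follows is electronic energy at B3LYP-D3(BJ)/def2-SVP in the gas phase, with each barrier counted from the separated molecules, wherever nothing else is named.

Take the shifts one name at a time. To begin, in electronic energy in the gas phase, the change from B3LYP-D3(BJ)/def2-SVP to B3LYP/6-31G(d)//B3LYP-D3(BJ)/def2-SVP raises the barrier, counted from the separated molecules, by 11.6 kcal/mol. The next name brings a different result: in electronic energy in the gas phase, the change from B3LYP-D3(BJ)/def2-SVP to M06-2X/def2-TZVP//B3LYP-D3(BJ)/def2-SVP raises the barrier, counted from the separated molecules, by 3.7 kcal/mol. For the third name, in electronic energy in the gas phase, the change from B3LYP-D3(BJ)/def2-SVP to PBE0-D3(BJ)/def2-TZVP//B3LYP-D3(BJ)/def2-SVP moves the barrier, counted from the separated molecules, by 0.3 kcal/mol: the two values count as about the same. Two names remain, and they share one label ahead of their basis sets. With the first of them, in electronic energy in the gas phase, the change from B3LYP-D3(BJ)/def2-SVP to ωB97X-D/6-311+G(d,p)//B3LYP-D3(BJ)/def2-SVP raises the barrier, counted from the separated molecules, by 4.3 kcal/mol. With the second, in electronic energy in the gas phase, the change from B3LYP-D3(BJ)/def2-SVP to ωB97X-D/def2-TZVP//B3LYP-D3(BJ)/def2-SVP raises the barrier, counted from the separated molecules, by 6.4 kcal/mol.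

For the barriers themselves, with the geometry's own level placed in front of the same sequence, level after level on the same structures (the saddle point and the minima on both sides, from B3LYP-D3(BJ)/def2-SVP), the barrier in electronic energy above the separated molecules in the gas phase reads 16.3 kcal/mol at B3LYP-D3(BJ)/def2-SVP, 27.9 kcal/mol at B3LYP/6-31G(d), 20.0 kcal/mol at M06-2X/def2-TZVP, 16.6 kcal/mol at PBE0-D3(BJ)/def2-TZVP, 20.6 kcal/mol at ωB97X-D/6-311+G(d,p) and 22.7 kcal/mol at ωB97X-D/def2-TZVP.

Now the reaction energies, in the same sequence of levels. Between the two sides of the step, the geometry's own level gives a reaction energy of -24.4 kcal/mol at B3LYP-D3(BJ)/def2-SVP in the gas phase, in electronic energy, between the separate, relaxed molecules of the two sides. The single points open with a reaction energy of -13.9 kcal/mol at B3LYP/6-31G(d)//B3LYP-D3(BJ)/def2-SVP in the gas phase, in electronic energy, between the separate, relaxed molecules of the two sides. Next stands a reaction energy of -26.1 kcal/mol at M06-2X/def2-TZVP//B3LYP-D3(BJ)/def2-SVP in the gas phase, in electronic energy, between the separate, relaxed molecules of the two sides. Then comes a reaction energy of -29.2 kcal/mol at PBE0-D3(BJ)/def2-TZVP//B3LYP-D3(BJ)/def2-SVP in the gas phase, in electronic energy, between the separate, relaxed molecules of the two sides. The two remaining names give a reaction energy of -29.2 kcal/mol at ωB97X-D/6-311+G(d,p)//B3LYP-D3(BJ)/def2-SVP in the gas phase, in electronic energy, between the separate, relaxed molecules of the two sides and a reaction energy of -26.4 kcal/mol at ωB97X-D/def2-TZVP//B3LYP-D3(BJ)/def2-SVP in the gas phase, in electronic energy, between the separate, relaxed molecules of the two sides.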